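Start with what hangs on the reacting carbons of `CC(C)(C)O[C@@H:2]([CH2:3][CH:1]=[CH2:7])[CH:5]=[CH2:8]`. C2 carries the tert-butoxy group through its oxygen, and it also carries two carbon arms. One arm is a vinyl group, C5 and its methylene end C8. The other arm is an allyl group: the methylene C3, then C1, then the methylene end C7. Both alkene ends are plain methylenes with nothing else attached.

In the product `CC(C)(C)O/[CH:2]=[CH:5]/[CH2:8][CH2:7][CH:1]=[CH2:3]` the connections have moved round. C7-C8 is a new bond between the two methylene ends, and C3-C2 is lost. C2-C5 rises to a double bond, and with the oxygen still attached to C2 that makes an enol ether. C1-C3 rises to a double bond as well and becomes the terminal alkene of the product. C7-C1 drops to a single bond, and C5-C8 drops to a single bond. At the saddle point the reacting atoms form a ring of six atoms, with a chair shape. That saddle point and the minima on both sides of it were optimised at B3LYP-D3(BJ)/def2-SVP in the gas phase; each of the other levels is a single point on those geometries.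

A barrier quoted for this step is a barrier at some named level. How far does the number differ when these geometries are taken to another level? What happens with the same method and another basis set, and what happens with another method? For the bookkeeping, what follows is electronic energy at B3LYP-D3(BJ)/def2-SVP in the gas phase wherever nothing else is named, with each barrier counted from the reactant at its lowest located minimum.

Take the basis set to begin with: in electronic energy in the gas phase, the change from B3LYP-D3(BJ)/def2-SVP to B3LYP-D3(BJ)/def2-TZVP//B3LYP-D3(BJ)/def2-SVP moves the barrier, counted from the reactant at its lowest located minimum, by 0.2 kcal/mol, which counts as about the same. For the other method, in electronic energy in the gas phase, the change from B3LYP-D3(BJ)/def2-SVP to ωB97X-D/def2-TZVP//B3LYP-D3(BJ)/def2-SVP raises the barrier, counted from the reactant at its lowest located minimum, by 6.5 kcal/mol.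

Now the heights themselves, in that order of levels: on the geometries optimised at B3LYP-D3(BJ)/def2-SVP, the saddle point's and those of the minima on both sides, the barrier in electronic energy above the reactant at its lowest located minimum in the gas phase comes to 31.1 kcal/mol at B3LYP-D3(BJ)/def2-SVP, 31.0 kcal/mol at B3LYP-D3(BJ)/def2-TZVP and 37.7 kcal/mol at ωB97X-D/def2-TZVP.

What does the rearrangement return once it is over? At the geometry's own level the calculation finds a reaction energy of -3.3 kcal/mol in electronic energy between the separate, relaxed molecules of the two sides at B3LYP-D3(BJ)/def2-SVP in the gas phase. Next comes a reaction energy of -3.4 kcal/mol in electronic energy between the separate, relaxed molecules of the two sides at B3LYP-D3(BJ)/def2-TZVP//B3LYP-D3(BJ)/def2-SVP in the gas phase. The last of the three levels has a reaction energy of -3.2 kcal/mol in electronic energy between the separate, relaxed molecules of the two sides at ωB97X-D/def2-TZVP//B3LYP-D3(BJ)/def2-SVP in the gas phase.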